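Which two molecules stand on each side of this step, and which bonds between its named atoms are new and which are gone?

The step as drawn is `Fc1cccc([CH:1]=[CH2:2])c1.FC(F)(F)[C:5](=[O:3])[O:7][OH:10]>>Fc1cccc([C@@H:1]2[CH2:2][O:10]2)c1.FC(F)(F)[C:5]([OH:3])=[O:7]`. At the alkene, C1 carries one hydrogen and a benzene ring with a fluorine meta to the point of attachment, and C2 is the terminal methylene, double-bonded to C1. In the peracid, C5 carries a trifluoromethyl group, a double bond to O3 and a single bond to O7; O7 is joined to O10, and O10 carries H10. The step drawn here, read from left to right, is an epoxidation of an alkene by a peracid (the Prilezhaev reaction).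

On the left stand `[CH2:2]=[CH:1]c1cccc(F)c1`, a styrene with a fluorine on its ring, and `[O:3]=[C:5]([O:7][OH:10])C(F)(F)F`, trifluoroperacetic acid. On the right stand `Fc1cccc([C@@H:1]2[CH2:2][O:10]2)c1`, an epoxide bearing the fluorinated aryl group, and `[O:7]=[C:5]([OH:3])C(F)(F)F`, trifluoroacetic acid. The epoxide ring has three members, two carbons and one oxygen. Three bonds are new on the product side: C2-O10, C1-O10 and O3-H10. Two are gone: O10-O7 and O10-H10. O10 passes from O7 to the alkene carbons and bridges C1 and C2, while H10 passes from O10 to O3. C2-C1 drops to a single bond. C5-O3 drops to a single bond, and O7-C5 rises to a double bond. O3, the carbonyl oxygen of the peracid, ends as the hydroxyl oxygen of the acid, and O7 ends as its carbonyl oxygen. In the epoxide, C1 is a stereocentre drawn as one configuration.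

By reaction energy is meant the difference between the separate, relaxed molecules of the two sides; both levels are run on one set of geometries, from B3LYP-D3(BJ)/def2-SVP; the comparison is of electronic energies in the gas phase. This step's reaction energy reads -49.6 kcal/mol at B3LYP-D3(BJ)/def2-SVP and -52.1 kcal/mol at ωB97M-V/def2-TZVP; that is a shift of -2.5 kcal/mol. Within the class, over 503 counted steps, the median shift is -2.0 kcal/mol and eight of ten fall between -2.8 kcal/mol and -1.4 kcal/mol; this step, one of those counted, lies inside that span. For a further step in this class, take 2.0 kcal/mol off the value at B3LYP-D3(BJ)/def2-SVP, and the result estimates its reaction energy at ωB97M-V/def2-TZVP, allowing 0.8 kcal/mol, as far as that span reaches from the median; what the margin covers is the shift's spread among the counted steps, not the error of either level. For this step the rule yields -49.6 kcal/mol less 2.0 kcal/mol, that is -51.6 kcal/mol; the calculation at ωB97M-V/def2-TZVP has -52.1 kcal/mol; 0.5 kcal/mol apart, inside the margin.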